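`C1CC1[NH2+:9][BH3-:4].C/[N:5]=[CH:6]/c1ccoc1`

Two bonds have to be made, H9-N5 and H4-C6, and two have to be broken, H9-N9 and B4-H4, in the reaction drawn as `C1CC1[NH2+:9][BH3-:4].C/[N:5]=[CH:6]/c1ccoc1>>C1CC1[NH:9][BH2:4].C[NH:5][CH2:6]c1ccoc1`. As drawn, from left to right, this step is a transfer of two hydrogens from an amine borane to an imine. The amine borane `[BH3-:4][NH2+:9]C1CC1` carries a cyclopropyl ring on N9, which also bears H9, a second hydrogen and the boron atom B4. The drawing puts a formal positive charge on N9 and a formal negative charge on B4, which holds H4 and two further hydrogens. The imine `C/[N:5]=[CH:6]/c1ccoc1` has a methyl group on N5 and, on C6, one hydrogen and a furan ring, joined through a ring carbon that is not bonded to the ring oxygen. H9 is the hydrogen that leaves N9 for N5, and H4 is the one that leaves B4 for C6. C6-N5 drops to a single bond in the secondary amine `C[NH:5][CH2:6]c1ccoc1`, where C6 now bears two hydrogens and N5 bears the former H9. The other product, `[BH2:4][NH:9]C1CC1`, is uncharged as drawn, with one hydrogen on N9 and two on B4. The geometries come from B3LYP-D3(BJ)/def2-SVP; the barriers, electronic energies in the gas phase, count from the separated molecules. This step's barrier reads 15.1 kcal/mol at M06-2X/def2-TZVP and 15.6 kcal/mol at ωB97M-V/def2-TZVP, a move by +0.5 kcal/mol. The 122 steps of its class computed alike show +1.6 kcal/mol in the median for that change, eight of ten between +0.9 kcal/mol and +2.1 kcal/mol: this step lies under the lower end of that span. The barrier at ωB97M-V/def2-TZVP of a next step computed alike is estimated by its barrier at M06-2X/def2-TZVP with the class's median added, give or take 0.7 kcal/mol: eight of ten or more of the steps counted came within the allowance. Before anything is added, this step's two barriers stand 0.5 kcal/mol apart; counting the median in, the sum is 16.7 kcal/mol, the distance 1.1 kcal/mol: outside the allowance; for this one step adding the median widens the miss. This step does not belong to the 122 steps counted.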